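`CC[C:8]1=[C:11](C)[C@:7]2(C)[N:10]=[N:1][C@H:6]1[N:4]=[N:9]2>>CC[c:8]1[cH:6][n:1][n:10][c:7](C)[c:11]1C.[N:4]#[N:9]`

`CS[C:8]1=[C:11](C)[C@:7]2(C)[N:10]=[N:1][C@H:6]1[N:4]=[N:9]2>>CS[c:8]1[cH:6][n:1][n:10][c:7](C)[c:11]1C.[N:4]#[N:9]`

The two reactions shown share their class: either one, taken from left to right as drawn, is a retro-Diels-Alder loss of dinitrogen from the bicyclic adduct of an azine and an alkyne.

The ethyl member and the methylthio member share one core on the left-hand side: a bicyclic skeleton whose bridgeheads, C6 and C7, are joined by three bridges of two atoms each, one through N4 and N9, one through N1 and N10, one through C8 and C11, each bridge drawn with a double bond. The right-hand side of each reaction holds two molecules: dinitrogen, made of N4 and N9, and a six-membered ring of C6, N1, N10, C7, C11 and C8, with its two nitrogen atoms adjacent. C7-N9 and N4-C6 break, and no bond joins atoms that are unbonded on the left. N9-N4, a double bond on the left, is a triple bond on the right. C7-N10, C7-C11, C6-N1 and C6-C8, single bonds on the left, gain double-bond character in the ring, and N1-N10 and C8-C11, double bonds on the left, are ring bonds on the right. One group is changed: the ethyl member carries an ethyl group on C8, the methylthio member a methylthio group, attached through sulfur. On both sides that group sits on C8, an end of C6-C8 and a neighbour of C6, the atom that parts from N4.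

What is compared throughout is the electronic reaction energy at B3LYP-D3(BJ)/def2-SVP; reaction energies are ranked with their signs, the more negative being the lower, and not ranked at 1.0 kcal/mol or less apart; structures are not part of the comparison: reactants and products are the gas-phase ones in both media; right-hand side less left-hand side, taken between the separate, relaxed molecules of the two sides: that is either member's reaction energy. The ethyl member's reaction energy in the gas phase amounts to -58.5 kcal/mol, the methylthio member's to -59.4 kcal/mol; the two differ by 0.9 kcal/mol: too close to call. In a conductor-like polarizable continuum model of acetonitrile the ethyl member shows a reaction energy of -60.5 kcal/mol, the methylthio member one of -61.6 kcal/mol; the methylthio member's reaction energy is the lower of the two, by 1.1 kcal/mol. The difference, the methylthio member's reaction energy less the ethyl member's, is itself a reaction energy: that of a formal exchange, the methylthio member's reaction run forwards and the ethyl member's run backwards. The step from the gas phase to the conductor-like model of acetonitrile changes the reaction energy of the ethyl member by -2.0 kcal/mol and that of the methylthio member by -2.2 kcal/mol; the difference reads -0.9 kcal/mol in the gas phase and -1.1 kcal/mol in the conductor-like model of acetonitrile and so changes by 0.2 kcal/mol. From 35 reactions of this class 48 pairs were formed and counted: by size, reaction energies shift by 1.8 kcal/mol in the median and differences change by 0.2 kcal/mol; eight in ten differences change by no more than 0.5 kcal/mol; of 26 pairs with a lower member in the gas phase, that member is still the lower in the conductor-like model of acetonitrile in 25, the other one in none, and the call is too close in 1; the pairs counted for the class include this pair. Given a further pair from this class, the difference in the gas phase is kept as the estimate in the conductor-like model of acetonitrile, with 0.5 kcal/mol either way covering eight cases out of ten; the lower member stays the lower in 25 of 26 pairs that can be ranked; single reaction energies are shifted at least twice as much, 1.8 kcal/mol against 0.2 kcal/mol in the median; the 0.5 kcal/mol reflects how the differences scatter, not how accurate the continuum model is. In this pair the difference changes by 0.2 kcal/mol, within the rule's 0.5 kcal/mol; the call is too close in the gas phase; in the conductor-like model of acetonitrile the lower reaction energy belongs to the methylthio member.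

How often such an estimate holds was counted on some computed cases of the class; for further cases it may hold less often.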